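The problem as it is set. Take the step `C[C@@H:1]([CH:8]=O)[CH:6](O)[OH:4]>>C/[CH:1]=[CH:6]\O.O=[CH:8][OH:4]`. How high is the barrier above the reactant, and which of the bonds C8-O4 and C1-C8 has come further at the transition state? The convention comes next.

The energies are electronic energies at B3LYP-D3/TZVP in the gas phase, each side as the set optimised it, each molecule on its own: the energies and the saddle point come from the RGD1 data set, which assigned the saddle point to this reaction with a trained classifier and reports no path followed from it at a DFT level. Ours are the bond orders (Wiberg, IAO basis) and the IAO charges, at B3LYP-D3(BJ)/def2-SVP on the set's geometries.

I read the structures. In the reactant O4 is a hydroxyl oxygen on C6. C6 is bonded to C1, and C1 carries the aldehyde carbon C8. In the products O4 sits on C8. I commit: C8-O4 forms, C1-C8 breaks, C6-O4 breaks. C1 and C6 stay bonded, and C6-C1 rises to a double bond. The four reacting atoms make a ring of four at the saddle point.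

How high? The forecaster reasoned that a ring of four atoms gives poor orbital overlap, so the barrier should be high. It reasoned that the second hydroxyl on C6 and the electrophilic aldehyde carbon would bring the barrier down a little. The calculation gives a 53.9 kcal/mol barrier above the reactant. On the barrier: the blind forecast of 48.0 kcal/mol for the barrier was 5.9 kcal/mol too low. For the two sides I note a reaction energy of 12.4 kcal/mol. The way back has a reverse barrier above the separate products that comes to 41.5 kcal/mol.

How stretched are the breaking bonds? The forecaster expected the bond changes to be synchronous, with the new bond to oxygen coming somewhat late. It expected C1-C8 to be stretched well beyond a single bond, and it expected C6-O4 to be stretched somewhat less. The saddle point shows C8-O4 at 1.66 Å and C1-C8 at 1.72 Å and C6-O4 at 2.07 Å at the transition state. On the carbon-carbon bond: the forecast of 2.05 Å for C1-C8 was 0.33 Å too long. On the carbon-oxygen bond: the forecast of 1.92 Å for C6-O4 was 0.15 Å too short, which counts as a hit.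

Now the comparison that was asked for. I go by shares of bond-order change: C8-O4 has made 53% of its change in bond order, and C1-C8 has made 31% of its change in bond order. So these two changes are less synchronous than the forecaster expected, with the new bond to oxygen ahead of C1-C8 rather than behind it. I commit.

Answer: a barrier of 53.9 kcal/mol above the reactant at B3LYP-D3/TZVP; C8-O4 further along than C1-C8 at the transition state.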